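`[CH2:8]=[N+:9]=[N-:5].COC(OC)[C:7]1=[CH:2]CCC1`

The ring in which the bonds change has five atoms, C8, N9, N5, C2 and C7, and the reaction that builds it is drawn as `[CH2:8]=[N+:9]=[N-:5].COC(OC)[C:7]1=[CH:2]CCC1>>COC(OC)[C@:7]12CCC[C@H:2]1[N:5]=[N:9][CH2:8]2`. The step drawn here, read from left to right, is a 1,3-dipolar cycloaddition of a diazo compound to an alkene. Partner A is `[CH2:8]=[N+:9]=[N-:5]`, which bears N5, C8 and N9, and partner B is `COC(OC)[C:7]1=[CH:2]CCC1`, which bears C2 and C7.

Two bonds form, C8-C7 and N5-C2. C7-C2 drops to a single bond. C8-N9 drops to a single bond. The alkene of partner B sits in a ring of five carbons. C7 carries the dimethoxymethyl group, whereas C2 carries a hydrogen, and C8 of partner A is a methylene end. With such unlike ends on each side, do the two new bonds reach the same stage at the saddle point, and which partner gives electrons to the other? What does the bending of each partner into shape cost, and how high is the resulting barrier?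

Start with the geometry. The optimised structure is a saddle point with a single imaginary frequency of 449i cm-1 and 2.26 Å for C8-C7 and 2.28 Å for N5-C2 at the transition state. The new bonds end with C8-C7 measuring 1.55 Å at the product end of the path and N5-C2 measuring 1.49 Å. To go beyond lengths, by bond order is meant the Wiberg bond order in the IAO basis, by charge the IAO charge, at B3LYP-D3(BJ)/def2-SVP. How far has each new bond come? C8-C7 stands at 34% of its change in bond order at the transition state, and N5-C2 stands at 30% of its change in bond order. At the transition state, C8-C7 and N5-C2 are about equally far along. The bonds already present in the reactants carry a bond order of 1.52 for C7-C2 at the transition state and a bond order of 1.31 for C8-N9. Where between reactant and product does this structure lie, and what kind of path leads through it? The saddle point is early, and the path has a single stage.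

Energies now enter, and here the level is ωB97X-D/def2-SVP//B3LYP-D3(BJ)/def2-SVP in the gas phase, energies are told in electronic energy and a barrier is measured from the separated molecules, save where something else is named. In the frontier orbitals of the two partners, the gap from the HOMO of partner A to the LUMO of partner B at B3LYP-D3(BJ)/def2-SVP, 6.5 eV, is larger than the gap from the HOMO of partner B to the LUMO of partner A at B3LYP-D3(BJ)/def2-SVP, 5.1 eV. Bending comes next: the electronic distortion energy of partner B at B3LYP-D3(BJ)/def2-SVP in the gas phase, 8.4 kcal/mol, is smaller than that of partner A, 18.9 kcal/mol. Against that cost stands an electronic interaction energy of -15.7 kcal/mol between the two distorted partners at the transition state at B3LYP-D3(BJ)/def2-SVP in the gas phase. How high, then, is the step? The calculation gives a 14.6 kcal/mol barrier at ωB97X-D/def2-SVP//B3LYP-D3(BJ)/def2-SVP in the gas phase, in electronic energy, above the separated molecules. Where does the step end? In the calculation it closes with a -42.7 kcal/mol reaction energy at ωB97X-D/def2-SVP//B3LYP-D3(BJ)/def2-SVP in the gas phase, in electronic energy, between the separate, relaxed molecules of the two sides.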